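`[CH2:4]=[NH+:5][CH2-:9].COC(OC)[CH:1]=[CH2:8]>>COC(OC)[C@@H:1]1[CH2:9][NH:5][CH2:4][CH2:8]1`

`[CH2:4]=[NH+:5][CH2-:9].CC(C)(C)[CH:1]=[CH2:8]>>CC(C)(C)[C@@H:1]1[CH2:9][NH:5][CH2:4][CH2:8]1`

Taken from left to right as drawn, the one reaction is a 1,3-dipolar cycloaddition of an azomethine ylide to an alkene and so is the other.

One group separates the two structures: C1 bears a dimethoxymethyl group in the dimethoxymethyl member and a tert-butyl group in the tert-butyl member. In each member the left-hand side holds two molecules. One is the azomethine ylide, in which C4 is double-bonded to N5, N5 carries a hydrogen and a positive formal charge, and C9 is a methylene end with a negative formal charge, bonded to N5. The other is an alkene, with C1 double-bonded to the terminal methylene C8. The right-hand side holds one neutral molecule, a saturated ring of five atoms running C1, C9, N5, C4, C8. Two bonds appear that the left-hand side lacks: C4-C8 forms, and C9-C1 forms. Gone are two double bonds: C4-N5 drops to a single bond, and C8-C1 drops to a single bond. The formal charges on N5 and C9 are gone as well. The changed group sits directly on C1, an atom whose bonds change, on both sides: on the left on an alkene carbon, on the right on a ring carbon bonded to C8 and C9.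

The reaction energies compared are electronic ones, from the single level B3LYP-D3(BJ)/def2-SVP; which member has the lower, that is the more negative, reaction energy is said only for differences above 1.0 kcal/mol; either member's reaction energy is a difference between the separate, relaxed molecules of the two sides: right-hand side less left-hand side; the same structures, those optimised in the gas phase, are used in both media.

The dimethoxymethyl member's reaction energy in the gas phase amounts to -69.9 kcal/mol, the tert-butyl member's to -65.5 kcal/mol, so that the dimethoxymethyl member lies 4.4 kcal/mol lower.

In a conductor-like polarizable continuum model of acetonitrile the dimethoxymethyl member shows a reaction energy of -67.7 kcal/mol, the tert-butyl member one of -62.5 kcal/mol; the dimethoxymethyl member's reaction energy is the lower of the two, by 5.2 kcal/mol.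

On paper, the tert-butyl member's reaction forwards and the dimethoxymethyl member's backwards add up to an exchange, whose energy is the tert-butyl member's reaction energy less the dimethoxymethyl member's.

Putting the conductor-like model of acetonitrile in place of the gas phase shifts the dimethoxymethyl member's reaction energy by +2.2 kcal/mol and the tert-butyl member's by +3.0 kcal/mol; the difference between the two changes by 0.8 kcal/mol, from +4.4 kcal/mol to +5.2 kcal/mol.

The count for this class covers 381 pairs built from 354 reactions: signs aside, the median is 4.3 kcal/mol for a reaction energy's shift and 0.5 kcal/mol for a difference's change, and 1.0 kcal/mol bounds the change in eight pairs out of ten; of 298 pairs with a lower member in the gas phase, that member is still the lower in the conductor-like model of acetonitrile in 280, the other one in none, and the call is too close in 18; that count includes this pair.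

Looking ahead to the next pair of this class, take the difference as it stands in the gas phase and use that value in the conductor-like model of acetonitrile: eight pairs out of ten stay within 1.0 kcal/mol; in 280 of the 298 ranked pairs the lower member stays the same; single reaction energies are shifted at least twice as much, 4.3 kcal/mol against 0.5 kcal/mol in the median; agreement between the two settings is counted; the accuracy of the continuum model is a separate matter.

In this pair the difference changes by 0.8 kcal/mol, within the rule's 1.0 kcal/mol; the dimethoxymethyl member stays the lower member, in the gas phase and in the conductor-like model of acetonitrile.

How often such an estimate holds was counted on some computed cases of the class; for further cases it may hold less often.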